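Two bonds have to change in `n1c2c(nc(F)cc2)oc1-c1cc2c(n(cc2)C)[n:6]c1.C[CH2:7][Br:3]>>o1c2nc(ccc2nc1-c1c[n+:6]([CH2:7]C)c2c(c1)ccn2C)F.[Br-:3]`: N6-C7 forms and C7-Br3 breaks. C7 is the methylene carbon of the bromoethane, bonded to Br3 in the reactants and to N6 in the product. N6 is a ring nitrogen of the substrate with no substituent in the reactants; in the product it bears the ethyl group and a positive formal charge, and Br3 stands alone as an anion. What happens here is a displacement of halide from an alkyl halide by a pyridine-type ring nitrogen.

What has to be known before anyone quotes a barrier for this step? One saddle point can be quoted as several numbers, all correct. So how high does it stand, in which kind of energy, and counted from what? Geometries and energies stem from the neural network potential OrbMol v2. To settle the terms, barriers count from the separate molecules, in gas-phase electronic energy, except where stated.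

Take the bare electronic energy, the plainest kind. For this step the calculation yields a barrier that comes to 32.8 kcal/mol above the separated molecules, in electronic energy. The path was followed from one starting conformer.

What becomes of that number once vibrations and temperature enter? The next kind on hand is free energy, and the treatment of its soft vibrations has to be named. In the treatment of low modes after Grimme, each vibration's entropy lies between that of a harmonic oscillator and that of a free rotor, the softer the vibration the closer to the rotor, while zero-point energy and enthalpy stay harmonic. For this step, free energy (298 K and 1 atm, low modes treated after Grimme) in place of electronic energy raises the barrier from the separated molecules by 14.2 kcal/mol. Computed this way, the step has a barrier that comes to 47.0 kcal/mol above the separated molecules, in free energy.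

From where is the barrier counted: from the two molecules apart, or from the two held as a pair? The second choice gives a barrier that comes to 36.0 kcal/mol above the partners' complex, in electronic energy. Set side by side, from the two partners' complex the electronic barrier is 3.2 kcal/mol higher than from the separate molecules. For free energy the counterpart is a barrier that comes to 38.8 kcal/mol above the two partners' complex, in free energy. The potential was trained to match ωB97M-V in def2-TZVPD.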